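Student: In the drawn reaction `C[C:1]([CH:4]=[CH2:5])=[CH2:8].C1CC1[CH:7]=[O:3]>>C[C:1]1=[CH:4][CH2:5][C@H:7](C2CC2)[O:3][CH2:8]1`, is it the carbonyl carbon of the aldehyde whose charge shifts furthest toward negative on the way to the transition state?

Tutor: As drawn, a methyl-substituted diene, `C[C:1]([CH:4]=[CH2:5])=[CH2:8]`, meets an aldehyde bearing a cyclopropyl group, `C1CC1[CH:7]=[O:3]`, and the product `C[C:1]1=[CH:4][CH2:5][C@H:7](C2CC2)[O:3][CH2:8]1` holds a six-membered ring with one oxygen in it. C5-C7 forms and C8-O3 forms. For the diene and the aldehyde, the reactant end of the path is one complex in which the two partners lie side by side.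

Atom by atom, the IAO charge, at B3LYP-D3(BJ)/def2-SVP, in e at the reactant end of the path, then at the transition state, then at the product end: C5 -0.28, -0.29, -0.26; C4 -0.13, -0.10, -0.16; C1 0.02, -0.02, -0.01; C8 -0.30, -0.13, -0.04; C7 0.27, 0.17, 0.10; O3 -0.40, -0.44, -0.40.

C7 is the carbonyl carbon of the aldehyde, with the cyclopropyl group beside it, and the largest shift toward negative charge among the labelled atoms on the way to the transition state is C7's: 0.10 e. C8 is the methylene end of the diene next to the carbon that bears the methyl group; among the labelled atoms C8 has become more positive by 0.17 e on the way to the transition state, more than any other.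

Bond by bond, the Wiberg order (IAO basis, at B3LYP-D3(BJ)/def2-SVP) at the reactant end of the path, the transition state, the product end: C5-C7 0.00, 0.46, 0.98; C8-O3 0.01, 0.37, 0.98; C4-C1 1.07, 1.40, 1.86; C5-C4 1.91, 1.41, 1.03; C1-C8 1.86, 1.44, 1.00; C7-O3 1.87, 1.43, 0.94.

The new carbon-carbon bond C5-C7 and the new carbon-oxygen bond C8-O3 are the two that close the ring, and the bonds that form or break have come about equally far at the transition state: between 38% and 47% of their change in bond order. Over the bonds that form or break (C5-C7 and C8-O3), and not over those that only change their order, the synchronicity at the transition state comes to 0.89; at 1 all of them would have gone through the same share of their change in bond order. The Wiberg orders of an atom's own changing bonds, summed at the reactant end of the path, then at the transition state, then at the product end: C7 (C5-C7 and C7-O3): 1.87, 1.89, 1.92, with less than 0.10 between the three; C8 (C8-O3 and C1-C8): 1.87, 1.81, 1.98, with a value at the transition state that is neither its lowest nor its highest by as much as 0.10.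

The reacting atoms form a ring of six atoms at the endo transition state, and for reaching it the calculation gives a barrier of 30.6 kcal/mol in electronic energy above the separated molecules at ωB97M-V/def2-TZVP//B3LYP-D3(BJ)/def2-SVP in the gas phase.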